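`C[C:2]#[N+:6][S-:3].COC(=O)O[CH:8]=[C:7](C)C>>COC(=O)O[C@@H:8]1[S:3][N:6]=[C:2](C)[C:7]1(C)C`

`FC(F)[C:2]#[N+:6][S-:3].COC(=O)O[CH:8]=[C:7](C)C>>COC(=O)O[C@H:8]1[S:3][N:6]=[C:2](C(F)F)[C:7]1(C)C`

One class holds both reactions shown: taken from left to right as drawn, either one is a 1,3-dipolar cycloaddition of a nitrile sulfide to an alkene.

The two structures differ at one place: the methyl member has a methyl group on C2, and the difluoromethyl member has a difluoromethyl group there. Two molecules stand on the left-hand side of each reaction. One is the nitrile sulfide, an open chain of C2, N6 and S3 with a triple bond C2-N6, a positive formal charge on N6 and a negative formal charge on S3. The other is the alkene, with a double bond C7-C8; C7 bears two methyl groups, and C8 bears a hydrogen and the oxygen of a methyl carbonate group. One molecule stands on the right-hand side of each reaction: a five-membered ring of one sulfur, one nitrogen and three carbon atoms, with no formal charge. In both reactions, the new bonds C2-C7 and S3-C8 close this ring. C2-N6 is drawn as a double bond on the right-hand side, and C7-C8 drops to a single bond. No pair of atoms bonded on the left-hand side stands unbonded on the right-hand side. The changed group sits directly on C2 on both sides, on an atom whose bonds change. On the right-hand side, C2 is a ring atom bonded to N6 and C7, and the group stands outside the ring.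

A difference of 1.0 kcal/mol or less is too close to call; above that, the lower reaction energy is the more negative or less positive one; both reaction energies are defined alike: the difference between the separate, relaxed molecules of the two sides, with the left-hand side subtracted; neither the kind of energy nor the medium changes: each number is an electronic reaction energy in the gas phase; structures are not part of the comparison: reactants and products are those optimised at B3LYP-D3(BJ)/def2-SVP for both levels.

At M06-2X/def2-TZVP, -43.5 kcal/mol is computed as the reaction energy of the methyl member, -54.3 kcal/mol as that of the difluoromethyl member; the difference comes to 10.8 kcal/mol, and the lower value belongs to the difluoromethyl member.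

At ωB97M-V/def2-TZVP the methyl member shows a reaction energy of -50.2 kcal/mol, the difluoromethyl member one of -60.7 kcal/mol: the difluoromethyl member is lower in reaction energy by 10.5 kcal/mol.

Subtracting the methyl member's reaction energy from the difluoromethyl member's gives the energy of a formal exchange: the difluoromethyl member's reaction forwards, the methyl member's backwards.

As the level changes, the methyl member's reaction energy shifts by -6.7 kcal/mol, the difluoromethyl member's by -6.4 kcal/mol; the difference reads -10.8 kcal/mol at M06-2X/def2-TZVP and -10.5 kcal/mol at ωB97M-V/def2-TZVP and so changes by 0.3 kcal/mol.

For 1,131 pairs from 621 reactions of the class, this change of level shifts a reaction energy by 6.0 kcal/mol and the difference within a pair by 0.4 kcal/mol, median sizes; in eight pairs out of ten the difference changes by at most 0.8 kcal/mol; for the 890 pairs that can be ranked at M06-2X/def2-TZVP, the ranking at ωB97M-V/def2-TZVP is the same in 823, reversed in none and too close to call in 67; this pair is part of that count.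

For one more pair from the class, the difference at ωB97M-V/def2-TZVP can be put equal to the one at M06-2X/def2-TZVP, a rule that is off by 0.8 kcal/mol or less eight times out of ten; of the 890 ranked pairs the ranking survives in 823; the 0.4 kcal/mol of a difference compares with 6.0 kcal/mol for a reaction energy on its own: at least double; whether either level is right in itself, these counts do not say.

In this pair the difference changes by 0.3 kcal/mol, within the rule's 0.8 kcal/mol; and the difluoromethyl member keeps the lower reaction energy from M06-2X/def2-TZVP to ωB97M-V/def2-TZVP.

How often such an estimate holds was counted on some computed cases of the class; for further cases it may hold less often.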